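`Cn1cc([NH2:6])[cH:5]c1`

Student: If I quote a barrier for this proton shift, how far does the number depend on the level I name with it?

Tutor: Begin with the bonds. C5-H5 breaks and N6-H5 forms, and those are the only two bonds that change. The starting molecule is `Cn1cc([NH2:6])[cH:5]c1`, a five-membered ring with a methyl group on the ring nitrogen and an amino group on a ring carbon. C5 is the ring carbon next to the one that bears N6, and it carries H5. In the step H5 leaves C5 and lands on N6, giving `CN1C=[C:5]=C([NH3+:6])[CH-]1`. As drawn, N6 now holds three hydrogens and a positive formal charge, a ring carbon beside the ring nitrogen holds a negative one, and C5 has a double bond on either side.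

The saddle point and the minima on both sides of it were optimised at B3LYP-D3(BJ)/def2-SVP in the gas phase. Every other level is a single point on those structures. What does each of the other levels do to the barrier? And how high is the barrier at each of them?

An energy needs its convention, which is this: energies are given in electronic energy at B3LYP-D3(BJ)/def2-SVP in the gas phase, unless something else is named, and a barrier is counted from the minimum at the reactant end of the path.

Now the shifts, taken in the order of the level names. Start with the level that keeps the basis set of the geometry's own: going from B3LYP-D3(BJ)/def2-SVP to B3LYP/def2-SVP//B3LYP-D3(BJ)/def2-SVP, in electronic energy in the gas phase, moves the barrier, counted from the minimum at the reactant end of the path, by 0.1 kcal/mol, which counts as about the same. Then comes the next level on the same structures: going from B3LYP-D3(BJ)/def2-SVP to M06-2X/def2-TZVP//B3LYP-D3(BJ)/def2-SVP, in electronic energy in the gas phase, moves the barrier, counted from the minimum at the reactant end of the path, by 0.1 kcal/mol, which counts as about the same. For the remaining level, going from B3LYP-D3(BJ)/def2-SVP to ωB97M-V/def2-TZVP//B3LYP-D3(BJ)/def2-SVP, in electronic energy in the gas phase, moves the barrier, counted from the minimum at the reactant end of the path, by 0.9 kcal/mol, which counts as about the same.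

With the shifts in hand, turn to the barriers themselves, in the same order of levels. For the transfer of H5 the geometry's own level yields an 82.6 kcal/mol barrier in electronic energy above the minimum at the reactant end of the path at B3LYP-D3(BJ)/def2-SVP in the gas phase. The single point that comes next has an 82.7 kcal/mol barrier in electronic energy above the minimum at the reactant end of the path at B3LYP/def2-SVP//B3LYP-D3(BJ)/def2-SVP in the gas phase. After it stands an 82.5 kcal/mol barrier in electronic energy above the minimum at the reactant end of the path at M06-2X/def2-TZVP//B3LYP-D3(BJ)/def2-SVP in the gas phase. The list of barriers closes with an 81.7 kcal/mol barrier in electronic energy above the minimum at the reactant end of the path at ωB97M-V/def2-TZVP//B3LYP-D3(BJ)/def2-SVP in the gas phase.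

The reaction energies belong in a paragraph of their own, again level by level. Between `Cn1ccc(N)c1` and `CN1C=C=C([NH3+])[CH-]1` the calculation finds a 78.9 kcal/mol reaction energy in electronic energy between the minima at the two ends of the path at B3LYP-D3(BJ)/def2-SVP in the gas phase. The second entry is a 78.9 kcal/mol reaction energy in electronic energy between the minima at the two ends of the path at B3LYP/def2-SVP//B3LYP-D3(BJ)/def2-SVP in the gas phase. The third is a 76.3 kcal/mol reaction energy in electronic energy between the minima at the two ends of the path at M06-2X/def2-TZVP//B3LYP-D3(BJ)/def2-SVP in the gas phase. The fourth is a 75.7 kcal/mol reaction energy in electronic energy between the minima at the two ends of the path at ωB97M-V/def2-TZVP//B3LYP-D3(BJ)/def2-SVP in the gas phase.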